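`C=[C:3]([O:5]C)/[C:2](N)=[CH:1]\C`

What does the correction do to a barrier of this kind, how far and which way, and what margin do I keep on a further step?

Start with the ring of atoms in which the bonds change: at the saddle point of this step C1, C2, C3 and O5 form a ring of four, and the step as drawn is `C=[C:3]([O:5]C)/[C:2](N)=[CH:1]\C>>C=[C:3]=[C:2](N)[CH:1](C)[O:5]C`. The bonds that change in this step: a carbon-oxygen bond forms, a carbon-oxygen bond breaks, a carbon-carbon single bond becomes a double bond and a carbon-carbon double bond becomes a single bond; the members of its class, steps that start from one molecule, drawn from two public data sets and recomputed here, share this pattern. Membership goes by the changing bonds and by which of them share an atom, not by what else the molecule bears; the largest member has 10 non-hydrogen atoms.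

The reactant is a diene with a methylene end on C3. C3 also bears O5, the oxygen of a methoxy group, and is joined by a single bond to C2. C2 bears an amino group and is joined by a double bond to C1. C1 bears a methyl group and one hydrogen. The methoxy oxygen changes carbon in this one step: C3-O5 breaks and C1-O5 forms, a new bond at the far end of the stretch C3, C2, C1. C2-C1 drops to a single bond, and C3-C2 rises to a double bond. The product is an allene: C3 now bears two double bonds, one to the methylene end and one to C2, and C1 is a saturated carbon bearing O5, the methyl group and one hydrogen.

The two barriers are taken from the minimum at the reactant end of the path; one level serves throughout, B3LYP-D3(BJ)/def2-SVP in the gas phase, for geometries and harmonic frequencies too; in this class one molecule passes through the saddle point. Zero-point energy is what a molecule's vibrations keep at absolute zero; a barrier takes in its change from starting point to saddle point. The electronic barrier of this step, 79.0 kcal/mol, becomes 76.3 kcal/mol with zero-point energy: the correction amounts to -2.7 kcal/mol. Over 284 counted steps of the class: a median correction of -2.5 kcal/mol, -3.2 kcal/mol to -1.6 kcal/mol for four in five; this step's correction lies inside that range. The rule to carry over: electronic barrier less 2.5 kcal/mol gives the barrier with zero-point energy, within 0.9 kcal/mol for at least four in five counted steps. Checked on this step itself: 76.5 kcal/mol from the rule, 76.3 kcal/mol from the calculation, a distance of 0.2 kcal/mol, inside the margin.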